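In `C[c:3]1[cH:8][cH:6]c(=O)o[cH:1]1.CN(C)C(=O)[C:7]#[CH:2]>>CN(C)C(=O)[C:7]1=[CH:2][C@H:1]2OC(=O)[C@@H:6]1[CH:8]=[C:3]2C`, two bonds have to be made, C6-C7 and C1-C2, and as drawn none has to be broken. As drawn, from left to right, this step is a Diels-Alder reaction of a 2-pyrone with an alkyne. The ring of `C[c:3]1[cH:8][cH:6]c(=O)o[cH:1]1` has six atoms: C1, C3, C8 and C6, then the carbonyl carbon and the ring oxygen. C1 carries the ring oxygen, C3 the methyl group, and C6 stands next to the carbonyl carbon. In `[CH:2]#[C:7]C(=O)N(C)C`, C7 carries the dimethylamide group, and C2 is the end that bears hydrogen. C7 goes to C6 and C2 goes to C1. Three bridges then join C1 and C6: the ring oxygen with the carbonyl carbon, C2 with C7, and C3 with C8. The other bonds change with the drawing: C6-C8 and C3-C1 each drop to a single bond, C8-C3 rises to a double bond, and C7-C2 drops from a triple to a double bond.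

The saddle point and the minima on both sides were optimised at B3LYP-D3(BJ)/def2-SVP, and every other level here is a single point on those geometries. How high is the saddle point above the separated molecules, how much energy lies between the two sides, and how far do these numbers differ from level to level? Unless something else is named, an energy here is an electronic energy at B3LYP-D3(BJ)/def2-SVP in the gas phase, and a barrier is counted from the separated molecules. The step has a 13.3 kcal/mol barrier in electronic energy above the separated molecules at B3LYP-D3(BJ)/def2-SVP in the gas phase. Between its two ends the calculation finds a reaction energy in electronic energy between the separate, relaxed molecules of the two sides at B3LYP-D3(BJ)/def2-SVP in the gas phase that comes to -40.5 kcal/mol.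

A change of basis set leads to B3LYP-D3(BJ)/def2-TZVP. These single points give a 16.6 kcal/mol barrier in electronic energy above the separated molecules at B3LYP-D3(BJ)/def2-TZVP//B3LYP-D3(BJ)/def2-SVP in the gas phase. For the two ends they yield a reaction energy in electronic energy between the separate, relaxed molecules of the two sides at B3LYP-D3(BJ)/def2-TZVP//B3LYP-D3(BJ)/def2-SVP in the gas phase that comes to -33.3 kcal/mol. In electronic energy in the gas phase, the change from B3LYP-D3(BJ)/def2-SVP to B3LYP-D3(BJ)/def2-TZVP//B3LYP-D3(BJ)/def2-SVP raises the barrier, counted from the separated molecules, by 3.3 kcal/mol.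

A change of functional as well leads to M06-2X/def2-TZVP. Here the step has an 18.5 kcal/mol barrier in electronic energy above the separated molecules at M06-2X/def2-TZVP//B3LYP-D3(BJ)/def2-SVP in the gas phase. Its two ends are separated by a reaction energy in electronic energy between the separate, relaxed molecules of the two sides at M06-2X/def2-TZVP//B3LYP-D3(BJ)/def2-SVP in the gas phase that comes to -38.3 kcal/mol. In electronic energy in the gas phase, the change from B3LYP-D3(BJ)/def2-SVP to M06-2X/def2-TZVP//B3LYP-D3(BJ)/def2-SVP raises the barrier, counted from the separated molecules, by 5.2 kcal/mol.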